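`C[C:4](C)=[S+:8][O-:6].COC(=O)CC[C:3]#[CH:1]`

Five atoms make up the ring in which the bonds change: C4, S8 and O6 come from one partner, C3 and C1 from the other. The reaction as drawn is `C[C:4](C)=[S+:8][O-:6].COC(=O)CC[C:3]#[CH:1]>>COC(=O)CC[C:3]1=[CH:1][O:6][S:8][C:4]1(C)C`. The step drawn here, read from left to right, is a 1,3-dipolar cycloaddition of a sulfine (a thiocarbonyl oxide) to an alkyne.

The sulfine `C[C:4](C)=[S+:8][O-:6]` has C4 carrying two methyl groups and a double bond to S8. S8 bears a formal positive charge and is joined by a single bond to O6, which bears a formal negative charge. The alkyne `COC(=O)CC[C:3]#[CH:1]` has a triple bond between C3 and C1. C1 is the terminal carbon and holds one hydrogen; C3 carries a chain of two methylene groups that runs to the methyl ester group.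

Reading across the arrow, C4 ends up joined to C3, and O6 ends up joined to C1. Two bonds form, C4-C3 and O6-C1. C4-S8 drops to a single bond and C3-C1 drops to a double bond. The ring of the product `COC(=O)CC[C:3]1=[CH:1][O:6][S:8][C:4]1(C)C` runs from C3 to C1, on to O6 and S8, through C4 and back to C3, with the two methyl groups still on C4 and the ester chain still on C3. The formal charges on S8 and O6 are gone.

The setting, unless another is named: electronic energy, B3LYP-D3(BJ)/def2-SVP, the gas phase, with a barrier measured from the complex of the two partners. The bond orders are of Wiberg's kind, in the IAO basis. Three things are open along the path: where the transition state lies, how high the barrier is, and how far the two new bonds have come there.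

Where does the transition state lie? 39% of the stretch of the path in which the bonds change lies before the transition state. At that point the atoms to look at are C4 and C3, and O6 and C1: once 39% of the stretch of the path in which the bonds change lies behind, the electronic energy at B3LYP-D3(BJ)/def2-SVP in the gas phase has come to 25.1 kcal/mol above the complex of the two partners; C4-C3 measures 2.30 Å (bond order 0.31), O6-C1 measures 2.05 Å (0.35).

How high is the barrier? The calculation arrives at a barrier that comes to 25.1 kcal/mol above the complex of the two partners, in electronic energy at B3LYP-D3(BJ)/def2-SVP in the gas phase. Beside it stands a barrier that comes to 31.6 kcal/mol above the complex of the two partners, in electronic energy at ωB97M-V/def2-TZVP//B3LYP-D3(BJ)/def2-SVP in the gas phase.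

How far on its way is the transition state, counted by the new bonds? The two forming bonds have made 31% of their change in bond order at the transition state, on average: by that measure (under 40% early, over 60% late) it is early; where it lies on the way, in per cent of the stretch, is another measure. Along the path the bonds change in one stage.

And what do C4-C3 and O6-C1 measure towards the close of the stretch? Once 99% of the stretch of the path in which the bonds change lies behind, the electronic energy at B3LYP-D3(BJ)/def2-SVP in the gas phase has come to 30.6 kcal/mol below the complex of the two partners; C4-C3 measures 1.66 Å (bond order 0.92), O6-C1 measures 1.41 Å (1.02).

From the point at 99% of that stretch the energy has 16.6 kcal/mol yet to fall to the minimum at the product end of the path. The whole step carries a -47.2 kcal/mol reaction energy between the minima at the two ends of the path, in electronic energy at B3LYP-D3(BJ)/def2-SVP in the gas phase. The def2-SVP basis is too small for the bonds of oxidised sulfur. With the geometries unchanged, a better level, ωB97M-V/def2-TZVP, gives this step a reaction energy of -39.5 kcal/mol.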